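`CS[C:7](=[S:9])[O:2][CH2:4]/[CH:8]=[CH:6]/CC#N`

The task is to follow the step below from its reactant end to its product end, and to state how high its barrier is and where its transition state lies.

Six atoms make up the ring in which the bonds change, running S9, C7, O2, C4, C8, C6 and back to S9. The reaction as drawn is `CS[C:7](=[S:9])[O:2][CH2:4]/[CH:8]=[CH:6]/CC#N>>CS[C:7]([S:9][C@H:6](CC#N)[CH:8]=[CH2:4])=[O:2]`. As drawn, from left to right, this step is a [3,3] rearrangement of an O-allylic thiono compound to the S-allylic thiolo compound, drawn as one step.

In the reactant, C7 carries the methylthio group, a double bond to S9 and a single bond to O2. O2 is bonded to the methylene carbon C4, C4 is joined to C8, and C8 is double-bonded to C6, which bears the cyanomethyl group. In the product, S9 is bonded to C6, C6 holds the cyanomethyl group and C8, C8 is double-bonded to the terminal carbon C4, and C7 is double-bonded to O2 while keeping its methylthio group.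

The new bond is S9-C6, and the bond that breaks is O2-C4. Within the ring, C7-O2 rises to a double bond, S9-C7 drops to a single bond, C4-C8 rises to a double bond, and C8-C6 drops to a single bond. At the saddle point, the calculation has the six atoms roughly as in the chair form of cyclohexane, not as in its boat form.

Here the level is B3LYP-D3(BJ)/def2-SVP in the gas phase, energies are told in electronic energy and a barrier is measured from the minimum at the reactant end of the path, save where something else is named. By bond order is meant the Wiberg bond order in the IAO basis, by charge the IAO charge.

The atoms to look at along the path are S9 and C6, which the new bond joins, and O2 and C4, whose bond breaks. In the calculation, 3% of the way along the stretch of the path in which the bonds change, the electronic energy at B3LYP-D3(BJ)/def2-SVP in the gas phase lies 16.2 kcal/mol above the minimum at the reactant end of the path; S9-C6 measures 2.81 Å (bond order 0.05), O2-C4 measures 1.50 Å (0.84).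

Where does the transition state lie? The transition state comes at 35% of the stretch of the path in which the bonds change.

How high is this saddle point? The calculation finds a 26.0 kcal/mol barrier in electronic energy above the minimum at the reactant end of the path at B3LYP-D3(BJ)/def2-SVP in the gas phase. Beside it stands a 31.3 kcal/mol barrier in electronic energy above the minimum at the reactant end of the path at ωB97M-V/def2-TZVP//B3LYP-D3(BJ)/def2-SVP in the gas phase.

How far have the bond changes come at the transition state? Judged by how far the bond changes have come at the transition state, 43% on average (under 40% early, over 60% late), the transition state is central; the per cent of the stretch says where it lies on the way, which is another measure. The path has a single stage.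

The atoms to look at are again S9 and C6, then O2 and C4. On the computed path, 77% of the way along the stretch of the path in which the bonds change, the electronic energy at B3LYP-D3(BJ)/def2-SVP in the gas phase lies 14.9 kcal/mol above the minimum at the reactant end of the path; S9-C6 measures 2.21 Å (bond order 0.73), O2-C4 measures 2.42 Å (0.06). At 77% of that stretch the path is not yet at its end: the energy there lies 23.5 kcal/mol above the minimum at the product end of the path. The calculation gives the step a reaction energy of -8.6 kcal/mol in electronic energy between the minima at the two ends of the path at B3LYP-D3(BJ)/def2-SVP in the gas phase.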